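Given the reaction `FC(F)(F)CO[C@@]([O-:8])([NH+:1]1CCCC1)[C@H]1C[C@H](C[C@H]2C(C(=C([C@H](C)CCCC)[C@](C)([C@@H]21)C(=O)CCO)O)=O)C.[nH:10]1[c:9](=[O:5])cccc1>>FC(F)(CO[C@]([C@@H]1[C@@H]2[C@H](C(C(O)=C([C@@H](CCCC)C)[C@@]2(C)C(=O)CCO)=O)C[C@@H](C1)C)([N:1]1CCCC1)[OH:8])F.c1c[c:9]([OH:5])[n:10]cc1`, the forecaster thought of the pyridone as a bifunctional shuttle bridging the two charged ends of the substrate.

The step is a proton relay by way of 2-pyridone which converts a zwitterionic tetrahedral adduct into the neutral form.

Read from the drawing, one carbon of the substrate carries three groups that matter here: O8 with a negative formal charge, N1 with a positive formal charge and the proton H1, and the trifluoroethoxy group. N1 sits in a saturated ring of its own. The fused rings and the side chains of the substrate look the same on both sides of the drawn reaction. In the pyridone, N10 bears H10, and the neighbouring ring carbon C9 bears O5 as a carbonyl oxygen. In the products, O5 carries the former H1 as a hydroxyl group on the ring, O8 carries the former H10, and N1 has lost its formal charge. Two bonds break, N1-H1 and N10-H10; two bonds form, O8-H10 and H1-O5.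

The forecaster judged the charge-separated adduct to be poorly stabilised in the gas phase. It reasoned that a strongly basic alkoxide beside an acidic ammonium centre would make a large drive. Neutralising the adduct should be strongly downhill even after paying for the hydroxy tautomer of the pyridone, which the forecaster mistook for the less favourable one, though as a free molecule in the gas phase it is slightly the more stable. The forecaster concluded that such a drive would hold the barrier down. The alkoxide was thought to be the stronger driving partner, so H10 should be the proton further along between N10 and O8. N10-H10 should therefore be clearly stretched at the transition state. H1 should stay closer to N1, and H1-O5 should remain a bond only in the making.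

The energies and structures were obtained with OrbMol v2 (a neural network potential). Values are gas-phase electronic energy, measured from the minimum at the start of the path; at the reactant end the molecules form one complex.

What does the calculation give for the overall change? The computation returns a reaction energy that comes to 3.2 kcal/mol from start to end of the path, with the products still together as one complex. At this level, and from complex to complex, the guess of a strongly downhill step did not hold.

How high is the saddle point? Its height comes out as a barrier of 8.0 kcal/mol. The blind forecast of 3.0 kcal/mol for the barrier proved 5.0 kcal/mol too low. The barrier counts from a single arrangement and conformer of the partners, and a lower one is not ruled out.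

How far has H1 moved between N1 and O5? The calculation places N1-H1 at 1.05 Å at the path's start beside N1-H1 of length 1.12 Å at the saddle. At O5 the computed geometry has H1-O5 at 1.43 Å in the transition structure. The guess of 1.45 Å for H1-O5 proved 0.02 Å too long.

GFN2-xTB supplied the Wiberg bond orders. Around H1 stand an N1-H1 bond order of 0.65 at the saddle point and an H1-O5 bond order of 0.23. The carbonyl link of the pyridone ring shows an O5-C9 bond order of 1.35. Around H10 stand an O8-H10 bond order of 0.55 and an N10-H10 bond order of 0.31.

What of the proton H10 between N10 and O8? Its new bond to O8 appears with O8-H10 of length 1.12 Å at the transition state and O8-H10 at 1.00 Å at the product end. On the nitrogen side the reactant picture has N10-H10 at 1.04 Å at the reactant end, set beside an N10-H10 distance of 1.41 Å at the transition state. The guess of 1.30 Å for N10-H10 proved 0.11 Å too short. The potential was built to copy ωB97M-V/def2-TZVPD. The energy of the saddle point was lowered by three tenths of a kcal/mol, to match DFT on steps of this kind. Zero-point energy is left out of the electronic energies, while a hydrogen moves in this step. Not drawn is a hydrogen bond at the start and at the transition state, from a hydroxyl hydrogen of the substrate to O8.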